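`C[S:9][O:8][C@@H:6](c1cccc(F)c1)[C:3]#[CH:4]`

Five atoms, C3, C4, S9, O8 and C6, make up the ring in which the bonds change in `C[S:9][O:8][C@@H:6](c1cccc(F)c1)[C:3]#[CH:4]>>C[S@@:9]([CH:4]=[C:3]=[CH:6]c1cccc(F)c1)=[O:8]`. In the reactant, C6 is a stereocentre that carries one hydrogen, the oxygen O8, the alkyne carbon C3 and a phenyl ring with fluorine in the meta position relative to the ring carbon attached to C6. C3 is joined by a triple bond to C4, the end carbon of the alkyne, and C4 bears one hydrogen. O8 has single bonds to C6 and to S9, and S9 carries a methyl group as its only other substituent. In the one step drawn, sulfur attacks the alkyne end: the new bond C4-S9 forms and C6-O8 breaks. C4-C3 drops to a double bond, while C3-C6 and O8-S9 each rise to a double bond. In the product, S9 is a stereocentre bearing C4 and a doubly bonded O8 in addition to its methyl group, C3 stands between two double bonds, and C4 and C6 are each doubly bonded to it. As drawn, this reaction is a [2,3]-sigmatropic rearrangement of a propargylic sulfenate to an allenyl sulfoxide; a card (a summary in numbers, counted over reactions of one class) of that class is counted over 35 such reactions that we have computed ourselves; without exception they start from a propargylic methanesulfenate with a group on the alkyne's end carbon or the carbon that bears oxygen, or a propargylic sulfenate with a group on the alkyne's end carbon and a CH2 group on sulfur. A barrier counts from the minimum at the reactant end of the path; all energies are electronic, at ωB97M-V/def2-TZVP//B3LYP-D3(BJ)/def2-SVP in the gas phase. 22.0 kcal/mol is the card's median barrier, and 15.6 kcal/mol to 23.9 kcal/mol holds eight of ten of its barriers. Estimating each member by the median of all the others gives a mean absolute error of 1.9 kcal/mol, and 74% of the members come out within two kcal/mol. This reaction's own estimate, made without it, is 22.0 kcal/mol. The calculation on this reaction itself puts the barrier at 22.0 kcal/mol. The range of eight in ten of the card's barriers has this one inside it. The estimate meets the calculated barrier to the tenth; the card's mean error is 1.9 kcal/mol. At the saddle point, for C4-S9 eight of ten of the card's reactions have 2.08 Å to 2.57 Å, the card estimates 2.31 Å, and the calculation gives 2.57 Å; for C6-O8 eight of ten of the card's reactions have 1.77 Å to 1.97 Å, the card estimates 1.92 Å, and the calculation gives 1.95 Å.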